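Student: Which bonds change when these two molecules meet, and what does the step cost?

Tutor: Start with the drawing, `[CH:8]#[N+:3][CH2-:5].C1C[C:9](=[O:1])CCO1>>C1C[C:9]2(CCO1)[CH:8]=[N:3][CH2:5][O:1]2`. C9 is the carbonyl carbon of a six-membered ring, doubly bonded to O1 and flanked by two methylene groups, and the ring oxygen stands opposite it. In the other molecule, N3 carries the formal positive charge. It is triply bonded to C8, which bears one hydrogen, and singly bonded to C5, a methylene end with the formal negative charge. Partner A is `[CH:8]#[N+:3][CH2-:5]`, which bears N3, C5 and C8, and partner B is `[O:1]=[C:9]1CCOCC1`, which bears O1 and C9.

The step drawn here, read from left to right, is a 1,3-dipolar cycloaddition of a nitrile ylide to a carbonyl group.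

Two bonds form, C8-C9 and C5-O1. The product holds a new five-membered ring. C9-O1 drops to a single bond, and N3-C8 drops from a triple to a double bond.

What does the transition state look like, then? The saddle point shows C8-C9 at 2.09 Å and C5-O1 at 2.44 Å at the transition state. For comparison, the path ends with C8-C9 at 1.51 Å at the product end of the path and C5-O1 at 1.42 Å.

Which of the two new bonds has come further? To answer that, bond orders are Wiberg bond orders in the IAO basis and charges are IAO charges. At the transition state, C5-O1 is less advanced than C8-C9, and the bond order of C5-O1 at the transition state, 0.16, is smaller than that of C8-C9, 0.38. Put as progress, C8-C9 has made 39% of its change in bond order at the transition state, and C5-O1 has made 17% of its change in bond order. The same structure carries a C9-O1 bond order of 1.56 and an N3-C5 bond order of 1.58.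

Where does this point lie between reactants and product? The transition state is early, and on average the two forming bonds stand at 28% of their change in bond order at the transition state. As for the shape of the route, the path runs in one stage.

Which partner gives electrons? Partner A has given up 0.27 e of charge at the transition state, and partner B has taken up 0.27 e of charge at the transition state.

Now to energy: here the level is B3LYP-D3(BJ)/def2-SVP in the gas phase, energies are told in electronic energy and a barrier is measured from the separated molecules, save where something else is named. On the orbital side, the gap from the HOMO of partner B to the LUMO of partner A, 6.4 eV, is larger than the gap from the HOMO of partner A to the LUMO of partner B, 5.1 eV. How high is the climb? The calculation puts it at a barrier of 3.6 kcal/mol in electronic energy above the separated molecules at B3LYP-D3(BJ)/def2-SVP in the gas phase.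

What does it cost to bend each partner into shape? The electronic distortion energy of partner A at B3LYP-D3(BJ)/def2-SVP in the gas phase, 10.3 kcal/mol, and that of partner B, 10.6 kcal/mol, are about the same. Beside these costs stands an electronic interaction energy of -17.4 kcal/mol between the two distorted partners at the transition state at B3LYP-D3(BJ)/def2-SVP in the gas phase.

And where does the step end? The two sides are separated by a -53.6 kcal/mol reaction energy in electronic energy between the separate, relaxed molecules of the two sides at B3LYP-D3(BJ)/def2-SVP in the gas phase.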